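At the reactant end of the path, before any bond has started to change, there is one molecule, and the step as drawn is `CO[CH2:4][CH2:3][O:7][C:5](SC)=[S:2]>>CO[CH:4]=[CH2:3].CS[C:5](=[O:7])[SH:2]`. The step drawn here, read from left to right, is a Chugaev elimination.

The reactant `CO[CH2:4][CH2:3][O:7][C:5](=[S:2])SC` is a xanthate ester built on a two-carbon chain, with a methoxy group at one end of the chain and the ester oxygen O7 at the other. Both chain carbons are saturated. C4 bears the methoxy oxygen, the hydrogen H4, a second hydrogen and C3. C3 bears two hydrogens and O7. O7 links the chain to C5, the thiocarbonyl carbon, which holds S2 as its double-bonded sulfur and also carries a methylthio group. The carbon that gives up a hydrogen is therefore the one with the methoxy group on it, and the carbon that gives up its oxygen is a methylene group with no further substituent. No ring stands in the reactant as drawn.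

One molecule gives two. The first product, `[CH2:3]=[CH:4]OC`, is methyl vinyl ether: the methoxy group stays on C4, and C3 is now the terminal methylene end of the alkene. The second product, `CS[C:5](=[O:7])[SH:2]`, is a methyl ester of dithiocarbonic acid: C5 keeps its methylthio group, holds O7 as a carbonyl oxygen and is singly bonded to S2, which now carries the former H4.

The list of changes can be read straight off these structures. The bond H4-S2 forms. The bonds H4-C4 and C3-O7 break. The bond C4-C3 rises to a double bond, O7-C5 rises to a double bond, and C5-S2 drops to a single bond. The methyl carbon of the methoxy group and the methyl carbon of the methylthio group take part in none of these changes. At the saddle point the reacting atoms S2, H4, C4, C3, O7 and C5 form a ring of six atoms.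

A bond's progress is the share made of its change in Wiberg bond order from end to end of the path; the energies, electronic, in the gas phase, at B3LYP-D3(BJ)/def2-SVP, count from the minimum at the reactant end of the path. The step has a barrier of 39.4 kcal/mol and a reaction energy of +3.3 kcal/mol. The saddle point in numbers: H4-S2 1.81 Å (bond order 0.32), H4-C4 1.25 Å (bond order 0.57) and C3-O7 2.07 Å (bond order 0.32). On the mean the three forming and breaking bonds have come 45% of their way at the saddle point; the 42 steps of its class computed alike show a median of 45%, eight of ten between 40% and 50%: this step lies inside that span. Of these steps the half with a reaction energy of +2.6 kcal/mol or under has its saddle points at a median of 41%, the other half at 48%: in this class the bonds have come less far at the saddle points of the steps with the lower reaction energies; this step is of the half with the higher reaction energies. Three classes computed alike, in the order of their median reaction energies, each with that median and with the median of how far the bonds have come at its saddle points: a 1,3-dipolar cycloaddition of an azomethine ylide to an alkyne, 123 steps: -67.2 kcal/mol, 21%; a [2+2] cycloaddition of two ketenes to a cyclobutane-1,3-dione, 68 steps: -27.8 kcal/mol, 39%; this step's class, 42 steps: +2.6 kcal/mol, 45%.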